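`Brc1ccc([CH2:9][OH:3])cc1.C[N:8]=[CH2:7]`

I start with what is drawn. C9 is a benzylic carbon. It carries the hydroxyl oxygen O3, the hydrogen H9 and an aryl ring with a bromine para to C9. O3 carries H3. In the partner, N8 carries a methyl group and is double-bonded to the methylene end C7. I write the step down: `Brc1ccc([CH2:9][OH:3])cc1.C[N:8]=[CH2:7]>>Brc1ccc([CH:9]=[O:3])cc1.C[NH:8][CH3:7]`.

The step drawn here, read from left to right, is an uncatalysed transfer of two hydrogens from an alcohol to an imine.

Now I read the bonds. H9-C9 breaks and H9-C7 forms. O3-H3 breaks and H3-N8 forms. C9-O3 rises to a double bond. C7-N8 drops to a single bond. So two bonds form and two break.

What should I make of that from the structures alone? The forecaster pictured one continuous event serving both hydrogens. It reasoned that H3 would shift with little distortion because N8 should be a decent base. The forecaster thought that H9 would be the expensive part, because C9 would have to flatten and C7 would have to pyramidalize. It expected O3-H3 to change before H9-C7. The forecaster judged the reaction close to thermoneutral, so the transition state should sit near the middle of the path. The forecaster reasoned from uncatalysed cyclic transfers to a figure for the barrier.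

Now I walk the path from the reactant end. Unless something else is named, an energy here is an electronic energy at B3LYP-D3(BJ)/def2-SVP in the gas phase and a barrier is counted from the complex of the two partners. By bond order is meant the Wiberg bond order in the IAO basis.

I fix on H9 and H3, the two atoms in transit. 1% of the way along the stretch of the path in which the bonds change, the electronic energy at B3LYP-D3(BJ)/def2-SVP in the gas phase lies 14.2 kcal/mol above the complex of the two partners; H9-C7 measures 1.90 Å (bond order 0.06), H3-N8 measures 1.63 Å (0.15), H9-C9 measures 1.11 Å (0.88), O3-H3 measures 0.99 Å (0.73).

How many stages does the path have? The blind forecast that the path would run in one stage holds: the path has a single stage.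

Where does the transition state lie? The transition state comes at 45% of the stretch of the path in which the bonds change.

I want its height at two levels. The calculation finds a barrier that comes to 36.8 kcal/mol above the complex of the two partners, in electronic energy at ωB97M-V/def2-TZVP//B3LYP-D3(BJ)/def2-SVP in the gas phase. The path's own level has a barrier that comes to 29.4 kcal/mol above the complex of the two partners, in electronic energy at B3LYP-D3(BJ)/def2-SVP in the gas phase. The blind forecast of 36.0 kcal/mol for the barrier in electronic energy above the complex of the two partners at B3LYP-D3(BJ)/def2-SVP in the gas phase proved 6.6 kcal/mol too high.

Now I place the saddle point by its bonds. The blind forecast that the transition state would be central holds: early or late is judged here by the bond orders: on average the four forming and breaking bonds have come 47% of their way at the transition state (early under 40%, late over 60%), which makes it central; the place on the way, in per cent of the stretch, is a second measure.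

Do the bonds change together or one after the other? The blind forecast that O3-H3 would change before H9-C7 along the path has the numbers leaning in its favour: they put O3-H3 ahead, though not by enough on every measure for a firm call.

I still want the two bonds in that question on record. O3-H3 reaches half of its change at 41% of the stretch of the path in which the bonds change. H9-C7 reaches half of its change at 53% of that stretch.

Next I look at H9 between C9 and C7, and at H3 between O3 and N8. 52% of the way along the stretch of the path in which the bonds change, the electronic energy at B3LYP-D3(BJ)/def2-SVP in the gas phase lies 28.0 kcal/mol above the complex of the two partners; H9-C7 measures 1.44 Å (bond order 0.45), H3-N8 measures 1.09 Å (0.67), H9-C9 measures 1.36 Å (0.47), O3-H3 measures 1.43 Å (0.22).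

The point at 52% of that stretch is not the path's end: its energy stands 33.0 kcal/mol above the minimum at the product end of the path. The step as a whole has a reaction energy that comes to -5.0 kcal/mol between the minima at the two ends of the path, in electronic energy at B3LYP-D3(BJ)/def2-SVP in the gas phase. At this level and between these minima, the step runs further downhill than the forecaster's guess of close to thermoneutral.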